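`N#C[C:3]#[N+:4][CH-:8][C:5]1=[C:9]([CH3:6])CCCC1>>N#C/[CH:3]=[N:4]/[CH:8]=[C:5]1/CCCC[C:9]1=[CH2:6]`

`c1coc([C:3]#[N+:4][CH-:8][C:5]2=[C:9]([CH3:6])CCCC2)c1>>c1coc(/[CH:3]=[N:4]/[CH:8]=[C:5]2/CCCC[C:9]2=[CH2:6])c1`

The two reactions shown share their class: either one, taken from left to right as drawn, is a [1,6] shift of hydrogen from a methyl group, cis to the dipole on the far carbon of the vinyl group, to the nitrile carbon of a C-vinyl nitrile ylide, giving a 2-azatriene.

The single change between the two reactions stands on C3: the cyano member carries a cyano group there, the 2-furyl member a 2-furyl group, joined through the ring carbon next to the furan oxygen. On the left-hand side of each member, C3 is the nitrile carbon of a nitrile ylide. It has a triple bond to N4, which bears a positive formal charge and is bonded to C8, and C8 bears a negative formal charge and one hydrogen. C8 is bonded to C5, a ring carbon, and C5 has a double bond to its neighbour in the ring, C9. C9 bears the methyl group of C6, and H6 is one of the three hydrogens of that methyl group. This ring has six carbon atoms. The right-hand side of each member carries no formal charge. H6-C3 forms, and H6-C6 breaks. C6-C9 rises to a double bond, C5-C8 rises to a double bond, and C9-C5 drops to a single bond. The triple bond between the nitrile carbon and nitrogen stands as a carbon-nitrogen double bond on the right-hand side. The changed group sits on C3 on both sides, and C3 is itself an atom whose bonds change: on the right-hand side the group shares C3 with the former H6. N4 is next to C3, and C6 stands at the other end of the chain C3, N4, C8, C5, C9, C6.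

Both reaction energies are defined alike: the difference between the reactant and the product, each at its lowest located minimum, with the left-hand side subtracted; in the solvent model no structure is relaxed again: reactants and products stand as optimised in the gas phase; lower means further towards the negative; at 1.0 kcal/mol or less apart, two reaction energies are too close to call; the level B3LYP-D3(BJ)/def2-SVP and electronic energy are common to the four reaction energies.

For the reaction energy in the gas phase the calculation returns -17.1 kcal/mol for the cyano member and -20.4 kcal/mol for the 2-furyl member: the 2-furyl member is lower in reaction energy by 3.3 kcal/mol.

In a conductor-like polarizable continuum model of acetonitrile the cyano member shows a reaction energy of -17.6 kcal/mol, the 2-furyl member one of -20.2 kcal/mol, so that the 2-furyl member lies 2.6 kcal/mol lower.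

On paper, the 2-furyl member's reaction forwards and the cyano member's backwards add up to an exchange, whose energy is the 2-furyl member's reaction energy less the cyano member's.

Putting the conductor-like model of acetonitrile in place of the gas phase shifts the cyano member's reaction energy by -0.5 kcal/mol and the 2-furyl member's by +0.2 kcal/mol; with its sign, the difference is -3.3 kcal/mol before and -2.6 kcal/mol after the change, 0.7 kcal/mol apart.

From 113 reactions of this class 123 pairs were formed and counted: signs aside, the median is 0.3 kcal/mol for a reaction energy's shift and 0.3 kcal/mol for a difference's change, and 0.7 kcal/mol bounds the change in eight pairs out of ten; of 88 pairs with a lower member in the gas phase, that member is still the lower in the conductor-like model of acetonitrile in 78, the other one in none, and the call is too close in 10; this pair was itself counted for the class.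

If a further pair from the class is to be judged, the difference in the gas phase serves as the estimate in the conductor-like model of acetonitrile, to within 0.7 kcal/mol eight times out of ten; the lower member stays the lower in 78 of 88 pairs that can be ranked; single reaction energies are shifted no more than differences in this class: 0.3 kcal/mol against 0.3 kcal/mol in the median; the counts compare one setting with the other and give no verdict on the continuum model.

For this pair the rule is off by 0.7 kcal/mol, a miss within the 0.7 kcal/mol that covers eight pairs in ten; in the gas phase as in the conductor-like model of acetonitrile, the lower reaction energy belongs to the 2-furyl member.

How often such an estimate holds was counted on some computed cases of the class; for further cases it may hold less often.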